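This case starts from two small molecules, and the groups next to the reacting atoms can be read directly from the structures. The ketene `CO[C:2](C)=[C:6]=O` carries a methoxy group and a methyl group on C2. C2 is doubly bonded to C6, and C6 holds a terminal oxygen by a second double bond. The aldehyde `CC(C)[CH:5]=[O:9]` has an isopropyl group and one hydrogen on C5, which is doubly bonded to O9.

The product as drawn is `CO[C@:2]1(C)[C:6](=O)[O:9][C@H:5]1C(C)C`. It holds a four-membered ring, that of a beta-lactone. Walking round the ring gives C2, C6, O9, C5 and back to C2.

Which atoms must join to reach it? Set against the two partners, the product shows C5 as a new neighbour of C2 and O9 as a new neighbour of C6. Two bonds form, then, and each links one partner to the other. The neighbour counts read the same way: C2 and C5 each go from three neighbours to four, C6 goes from two to three, and O9 goes from one to two. The methoxy and methyl groups stay on C2, and the isopropyl group and the hydrogen stay on C5. The product also has two stereocentres, C2 and C5, each drawn with a defined configuration, and neither atom is a stereocentre in the reactants.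

How high is the barrier for this joining of the two partners?

Each number in a solvent rests on single points at the gas-phase geometries, in electronic energy at B3LYP-D3(BJ)/def2-SVP, and is set against the gas phase; the barrier is counted from the complex of the two partners; up to 0.5 kcal/mol counts as about the same. For this step, the calculation gives a barrier of 23.6 kcal/mol in the gas phase. With the conductor-like model, acetonitrile lowers the barrier by 1.1 kcal/mol; toluene lowers it by 0.7 kcal/mol. With SMD, acetonitrile lowers the barrier by 1.3 kcal/mol; toluene lowers it by 0.8 kcal/mol. Which of the two continuum models is used, the conductor-like one or SMD, moves the barrier by no more than 0.5 kcal/mol for either solvent. The ring oxygen of the product, O9, is the former aldehyde oxygen, and the ring carbonyl carbon, C6, is the former central carbon of the ketene. The charges are IAO charges. The labelled atoms as drawn are C2 and C6 of the ketene and C5 and O9 of the aldehyde; C2-C5 and C6-O9 form, and C2-C6 and C5-O9 each drop to a single bond. At the transition state the labelled atoms bear about as much charge, signs aside, as at the reactant end of the path. In every 100 steps computed alike whose labelled atoms bear about as much charge, signs aside, at the transition state, acetonitrile in the conductor-like model lowers the barrier in 51, raises it in 16 and leaves it about the same in 33: this step belongs to the 51 with the lower barrier; in SMD acetonitrile lowers this step's barrier.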